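Which groups sit on or next to the reacting atoms? The reactant `C=[C:1]=[C:7](C)[O:2][C:4](=O)O` is an allene. C1 is its middle carbon, with a terminal methylene group on one side and C7 on the other. C7 carries a methyl group and the oxygen O2. O2 in turn is bonded to C4, the carbon of a carboxyl group with a doubly bonded oxygen and a hydroxyl group.

What has to change to give the product `C=[C:1]([C:4](=O)O)[C:7](C)=[O:2]`? The carboxyl group sits on carbon there. C4-O2 breaks and C4-C1 forms. In the drawn structures C7-C1 drops to a single bond and C7-O2 rises to a double bond, so C7 becomes the carbon of a methyl ketone. The terminal methylene group keeps its double bond to C1.

What shape must the saddle point have? C1, C7, O2 and C4 are the four reacting atoms, and C4 has to be within reach of both O2 and C1, so they form a ring of four atoms.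

What would one expect from the structures alone? The forecaster pictured a tight and polar arrangement in which C4 would take on acylium character while its bond to O2 loosened. It reasoned that this loosening should come before C4 engages with C1, so the breaking bond was expected to be further along than the forming one. Both partial bonds were expected to be long. The forecaster thought that bending an allene into a ring of four atoms should be costly, and it expected the hydroxyl group on C4 and the energy released by the step to keep the barrier below that of an unactivated shift of this kind.

How long are the two partial bonds? The calculation gives C4-O2 at 1.58 Å and C4-C1 at 2.01 Å at the transition state. On the breaking bond: the forecast of 1.95 Å for C4-O2 was 0.37 Å too long. On the forming bond: the forecast of 2.05 Å for C4-C1 was 0.04 Å too long, which counts as a hit.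

How far has each bond come? A word on the scheme is needed here: bond orders are Wiberg bond orders in the IAO basis and charges are IAO charges, at B3LYP-D3(BJ)/def2-SVP on the data set's geometries. The calculation gives C4-O2 with a bond order of 0.65 at the transition state and C4-C1 with a bond order of 0.38. In shares of the whole change: C4-O2 has made 39% of its change in bond order, and C4-C1 has made 38% of its change in bond order. On the comparison of the two: the blind forecast that C4-O2 would be further along than C4-C1 at the transition state stays open: the calculation does not settle it.

What of the two bonds that only change their order? The calculation gives C7-C1 with a bond order of 1.39 at the transition state and C7-O2 with a bond order of 1.29.

How is charge spread over the ring? The calculation places 0.61 e on C4, -0.20 e on C1 and -0.32 e on O2.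

Which side does the saddle point look like? According to the calculation, the two forming and breaking bonds have made 39% of their change in bond order on average, and this is an early transition state.

How high is the barrier? The convention comes before the number: barriers are counted from the reactant as the data set optimised it on its own; unless something else is named they are given in electronic energy, in the gas phase, at B3LYP-D3/TZVP. Bond orders and charges are ours, at B3LYP-D3(BJ)/def2-SVP on the geometries of the RGD1 data set; the energies are that set's own, at B3LYP-D3/TZVP; the set assigned the saddle point to this reaction with a trained classifier, and it reports no path followed from it at a DFT level. The data set lists this step in the opposite direction: the side told here as the reactant is the one that it lists as the product, and the barrier told here is counted from the data set's own energies of the saddle point and of that side. For the shift of the carboxyl group the calculation gives a barrier of 43.8 kcal/mol in electronic energy at B3LYP-D3/TZVP in the gas phase (above the reactant as the data set optimised it on its own). On the height: the blind forecast of 34.0 kcal/mol for the barrier in electronic energy at B3LYP-D3/TZVP in the gas phase (above the reactant as the data set optimised it on its own) was 9.8 kcal/mol too low.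

How do the two sides compare? The calculation gives a reaction energy of -27.4 kcal/mol in electronic energy at B3LYP-D3/TZVP in the gas phase (between the molecules of the two sides, each as the data set optimised it on its own). For the way back the calculation gives a reverse barrier in electronic energy at B3LYP-D3/TZVP in the gas phase (above the product as the data set optimised it on its own) that comes to 71.2 kcal/mol.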